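The ring of atoms in which the bonds change at the saddle point of `C[N:2]=[N+:8]=[N-:1].CC(=O)O[C:5]1=[CH:3]CCC1>>CC(=O)O[C@:5]12CCC[C@H:3]1[N:2](C)[N:8]=[N:1]2` has five members: N2, N8 and N1 of the azide, and C3 and C5 of the alkene. In the azide chain, N2 carries the methyl group, N8 is the middle nitrogen with a formal positive charge, and N1 is the terminal nitrogen with a formal negative charge. In the alkene, C5 carries the oxygen of the acetate group, and C3, at the other end of the double bond, carries one hydrogen. As drawn, C3 and C5 belong to a five-membered carbocycle, and three methylene groups complete it. These methylene groups stay outside the reacting atoms.

The product fixes the pairing of the two ends. N2-C3 forms, so the nitrogen with the methyl group ends up on the carbon with the hydrogen. N1-C5 forms, so the terminal nitrogen ends up on the carbon with the acetate oxygen. Two bonds form and none breaks. C3-C5 drops to a single bond, and N2-N8 drops to a single bond. N8-N1 is drawn as a double bond in the azide and as a double bond in the product. The methyl group stays on N2, and the acetate group stays on C5. In the drawn product, the three nitrogens, C3 and C5 make up a second ring, which shares C3 and C5 with the carbocycle. That product bears no formal charges, and C3 and C5 are stereocentres in it.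

How high is the saddle point of this step? Energies are electronic, at B3LYP-D3(BJ)/def2-SVP; the barrier is counted from the complex of the two partners; each number in a solvent rests on single points at the gas-phase geometries and is set against the gas phase; 0.5 kcal/mol or less counts as about the same. For this step the calculation gives a barrier of 19.9 kcal/mol in the gas phase. The conductor-like model leaves the barrier unchanged to the tenth of a kcal/mol in acetonitrile and leaves it unchanged to the tenth of a kcal/mol in toluene: both count as about the same as in the gas phase. SMD lowers the barrier by 0.4 kcal/mol in acetonitrile and lowers it by 0.5 kcal/mol in toluene: both count as about the same as in the gas phase. Which of the two continuum models is used, the conductor-like one or SMD, moves the barrier by no more than 0.5 kcal/mol for either solvent. The charges are IAO charges. The labelled atoms are the three nitrogens N1, N8 and N2 of the azide chain and the two alkene carbons C3 and C5; at them N2-C3 and N1-C5 form, while N2-N8 and C3-C5 drop to a single bond. The labelled atoms bear 0.33 e less charge, whatever its sign, at the transition state than at the reactant end of the path. Of every 100 steps computed alike whose labelled atoms bear over 0.10 e less charge, signs aside, at the transition state, acetonitrile in the conductor-like model lowers the barrier in 31, leaves it about the same in 36 and raises it in 33: this step is one of the 36 with about the same barrier; in SMD acetonitrile leaves this step's barrier about the same.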